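`C1C[C:1]([CH3:9])=[C:8]([C:3](C2CC2)=[O:7])C1>>C1C[C:1](=[CH2:9])/[C:8](=[C:3](/C2CC2)[OH:7])C1`

`N#Cc1ccc([C:3]([C:8]2=[C:1]([CH3:9])CCC2)=[O:7])cc1>>N#Cc1ccc(/[C:3](=[C:8]2\CCC[C:1]2=[CH2:9])[OH:7])cc1`

The two reactions drawn here belong to one class: read from left to right, each is a [1,5] sigmatropic shift of hydrogen from a methyl group, cis to the carbonyl group, to the oxygen of an enone or enal, giving a dienol.

Same in both, the cyclopropyl member and the 4-cyanophenyl member: a five-membered carbon ring with the ring double bond C1-C8. C1 carries the methyl carbon C9, C8 carries the carbonyl carbon C3, and O7 is the carbonyl oxygen. The other three ring atoms are plain methylene carbons, and nothing changes at them in the drawing. H9 is one of the three hydrogens on C9. Each reactant is a ketone with its carbonyl group attached directly to the ring double bond.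

Bond changes, identical for both: H9-C9 breaks and H9-O7 forms. C9-C1 rises to a double bond, C8-C3 rises to a double bond, C1-C8 drops to a single bond and C3-O7 drops to a single bond.

The one group that differs sits on C3, an atom directly in the reacting chain, bonded to both O7 and C8. In the cyclopropyl member it is a three-membered carbon ring joined to C3 through one of its carbons. In the 4-cyanophenyl member it is a benzene ring joined to C3, with the cyano group on the ring carbon opposite that junction, further off from the reacting atoms. No bond inside either group changes as drawn.

Products: C1 ends up carrying C9 as a terminal methylene, C8 is doubly bonded to C3 outside the ring, and C3 bears the hydroxyl group made of O7 and the former H9, plus the cyclopropyl or 4-cyanophenyl group.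

All barriers here are electronic energies in the gas phase; at 1.0 kcal/mol or less a gap counts as too close to call; one set of geometries, from B3LYP-D3(BJ)/def2-SVP, serves both levels; for either member a barrier is the height above the reactant at its lowest located minimum. The cyclopropyl member comes to a barrier of 29.6 kcal/mol at B3LYP-D3(BJ)/def2-SVP, the 4-cyanophenyl member to one of 26.8 kcal/mol; the 4-cyanophenyl member's is the lower by 2.8 kcal/mol. At B3LYP-D3(BJ)/def2-TZVP one finds a barrier of 30.9 kcal/mol for the cyclopropyl member and of 28.5 kcal/mol for the 4-cyanophenyl member; between the two lies a gap of 2.4 kcal/mol, the 4-cyanophenyl member being the lower. The cyclopropyl member's barrier moves by +1.3 kcal/mol from B3LYP-D3(BJ)/def2-SVP to B3LYP-D3(BJ)/def2-TZVP, the 4-cyanophenyl member's by +1.7 kcal/mol; the gap between the two, counted as the 4-cyanophenyl member's barrier less the cyclopropyl member's, changes from -2.8 kcal/mol to -2.4 kcal/mol, by 0.4 kcal/mol. Among 199 counted pairs that 138 reactions of the class form, barriers move by 1.3 kcal/mol in the median, gaps by 0.2 kcal/mol, each taken without its sign; in eight of ten pairs the gap moves by 0.5 kcal/mol at most; of the 77 pairs with a called gap at B3LYP-D3(BJ)/def2-SVP the order is the same at B3LYP-D3(BJ)/def2-TZVP for 59, the other way round for none and too close to call for 18; the class's count takes in this pair too. Should a further pair of this class come up, the gap at B3LYP-D3(BJ)/def2-SVP stands for the gap at B3LYP-D3(BJ)/def2-TZVP, give or take 0.5 kcal/mol in eight cases of ten; the barriers themselves move at least twice as far: 1.3 kcal/mol in the median against 0.2 kcal/mol; these numbers are on the change of level alone, not on how true either level is. The gap of this pair moves by 0.4 kcal/mol, which lies within the 0.5 kcal/mol that covers eight cases of ten; the order of the two holds, with the 4-cyanophenyl member the lower at B3LYP-D3(BJ)/def2-SVP as at B3LYP-D3(BJ)/def2-TZVP.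

How often such an estimate holds was counted on some computed cases of the class; for further cases it may hold less often.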